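Here is the step on the board: `N#CC[C:7](CC#N)=[S+:8][O-:1].C[C:3]#[C:5]CO>>C[C:3]1=[C:5](CO)[C:7](CC#N)(CC#N)[S:8][O:1]1`. You need two new bonds, C7-C5 and O1-C3. Which atoms carry what? C7 bears two cyanomethyl groups and is drawn double to S8, and S8 carries O1. S8 has the formal plus charge and O1 the formal minus charge. In the other molecule, C3 bears a methyl group, C5 bears a hydroxymethyl group, and C3 and C5 share a triple bond.

What else has to change? C7-S8 drops to a single bond, and C5-C3 drops to a double bond. On the right-hand side both formal charges are gone. Now count the product ring: C3, C5, C7, S8 and O1 make a ring of five atoms. The step drawn here, read from left to right, is a 1,3-dipolar cycloaddition of a sulfine (a thiocarbonyl oxide) to an alkyne.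

Where do the structures come from? The saddle point and the minima on both sides were optimised at B3LYP-D3(BJ)/def2-SVP in the gas phase, and every other level is a single point on those geometries. Two questions stand open for you. How high is the barrier at each level? And how far does each barrier lie from the one at the geometry's own level?

Start with the level of the geometry. Before any number, one convention: what follows is electronic energy at B3LYP-D3(BJ)/def2-SVP in the gas phase, with each barrier counted from the separated molecules, wherever nothing else is named. For this step the calculation finds a 4.7 kcal/mol barrier in electronic energy above the separated molecules at B3LYP-D3(BJ)/def2-SVP in the gas phase.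

Now keep those structures and change the level, one single point after another. The first single point comes out with a 16.4 kcal/mol barrier in electronic energy above the separated molecules at B3LYP/6-31G(d)//B3LYP-D3(BJ)/def2-SVP in the gas phase. Next stands a 14.8 kcal/mol barrier in electronic energy above the separated molecules at PBE0-D3(BJ)/def2-TZVP//B3LYP-D3(BJ)/def2-SVP in the gas phase. The third single point brings an 18.0 kcal/mol barrier in electronic energy above the separated molecules at ωB97M-V/def2-TZVP//B3LYP-D3(BJ)/def2-SVP in the gas phase.

What about the two ends of the step? For the level of the geometry you have a -69.1 kcal/mol reaction energy in electronic energy between the separate, relaxed molecules of the two sides at B3LYP-D3(BJ)/def2-SVP in the gas phase. The first single point brings a -56.6 kcal/mol reaction energy in electronic energy between the separate, relaxed molecules of the two sides at B3LYP/6-31G(d)//B3LYP-D3(BJ)/def2-SVP in the gas phase. Next stands a -57.9 kcal/mol reaction energy in electronic energy between the separate, relaxed molecules of the two sides at PBE0-D3(BJ)/def2-TZVP//B3LYP-D3(BJ)/def2-SVP in the gas phase. The third single point comes out with a -57.7 kcal/mol reaction energy in electronic energy between the separate, relaxed molecules of the two sides at ωB97M-V/def2-TZVP//B3LYP-D3(BJ)/def2-SVP in the gas phase.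

Now go back to the saddle point and set each barrier beside the one at the geometry's own level. How far apart do they lie? From B3LYP-D3(BJ)/def2-SVP to B3LYP/6-31G(d)//B3LYP-D3(BJ)/def2-SVP the barrier, counted from the separated molecules, rises by 11.7 kcal/mol; both barriers are in electronic energy in the gas phase. Next, from B3LYP-D3(BJ)/def2-SVP to PBE0-D3(BJ)/def2-TZVP//B3LYP-D3(BJ)/def2-SVP the barrier, counted from the separated molecules, rises by 10.1 kcal/mol; both barriers are in electronic energy in the gas phase. And for the third single point, from B3LYP-D3(BJ)/def2-SVP to ωB97M-V/def2-TZVP//B3LYP-D3(BJ)/def2-SVP the barrier, counted from the separated molecules, rises by 13.3 kcal/mol; both barriers are in electronic energy in the gas phase.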